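`FC(F)(F)[CH2:1]\[CH:3]=[CH:9]/[CH:6]=[CH:8]\[CH:10]=[CH:2]\Cl`

Which groups sit on the reacting atoms? C1 is a saturated carbon that carries the trifluoromethyl group and H1. C2 stands at the other end of the chain, where it is a vinylic carbon carrying the chlorine atom. The step as drawn is `FC(F)(F)[CH2:1]\[CH:3]=[CH:9]/[CH:6]=[CH:8]\[CH:10]=[CH:2]\Cl>>FC(F)(F)\[CH:1]=[CH:3]/[CH:9]=[CH:6]\[CH:8]=[CH:10]/[CH2:2]Cl`.

The step drawn here, read from left to right, is a [1,7]-sigmatropic hydrogen shift.

Which bonds change in the drawing? The H1-C1 bond breaks and the H1-C2 bond forms. Along the chain, C1-C3 rises to a double bond, C3-C9 drops to a single bond, C9-C6 rises to a double bond, C6-C8 drops to a single bond, C8-C10 rises to a double bond, and C10-C2 drops to a single bond.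

What should the shift cost? The forecaster reasoned that the hydrogen would travel within a delocalized pi system, and that the chain would only have to twist into a helix. The trifluoromethyl group on C1 was expected to disfavor a partial positive charge at that carbon. The forecaster reasoned that the chlorine on C2 would help accept that charge through its lone pairs. The forecaster judged that these two effects would roughly cancel.

And which side should lie lower? The forecaster reasoned that chlorine on an alkene would benefit from conjugation and a stronger bond to carbon. The forecaster argued that a trifluoromethyl group on an alkene would gain little and would somewhat destabilize the double bond. The forecaster assumed that the conjugation of the triene would stay unchanged. The forecaster concluded that the product should lie above the reactant.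

How high is the barrier? The level is ωB97M-V/def2-TZVP//B3LYP-D3(BJ)/def2-SVP in the gas phase and the energies are given in electronic energy, unless something else is named; a barrier is counted from the reactant at its lowest located minimum. For this shift the calculation finds a barrier in electronic energy above the reactant at its lowest located minimum at ωB97M-V/def2-TZVP//B3LYP-D3(BJ)/def2-SVP in the gas phase that comes to 36.4 kcal/mol. The blind forecast of 25.0 kcal/mol for the barrier in electronic energy above the reactant at its lowest located minimum at ωB97M-V/def2-TZVP//B3LYP-D3(BJ)/def2-SVP in the gas phase came out 11.4 kcal/mol too low.

What do other levels make of the same structures? With the saddle point and the minima on both sides kept as optimised at B3LYP-D3(BJ)/def2-SVP, the barrier in electronic energy above the reactant at its lowest located minimum in the gas phase comes to 28.9 kcal/mol at B3LYP-D3(BJ)/def2-SVP, 31.9 kcal/mol at B3LYP-D3(BJ)/def2-TZVP, 31.7 kcal/mol at ωB97X-D/def2-SVP and 36.4 kcal/mol at ωB97M-V/def2-TZVP.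

The next comparison keeps the method of the geometries and changes the basis set. Set against B3LYP-D3(BJ)/def2-SVP, B3LYP-D3(BJ)/def2-TZVP//B3LYP-D3(BJ)/def2-SVP raises the barrier, counted from the reactant at its lowest located minimum, by 3.0 kcal/mol, both in electronic energy in the gas phase. The one after it keeps the basis set and changes the method. Set against B3LYP-D3(BJ)/def2-SVP, ωB97X-D/def2-SVP//B3LYP-D3(BJ)/def2-SVP raises the barrier, counted from the reactant at its lowest located minimum, by 2.8 kcal/mol, both in electronic energy in the gas phase.

What does a continuum medium do? One solvent comes with two models. Going from the gas phase to a conductor-like polarizable continuum model of acetonitrile at B3LYP-D3(BJ)/def2-SVP, in electronic energy, moves the barrier, counted from the reactant at its lowest located minimum, by 0.7 kcal/mol, which counts as about the same. Going from the gas phase to the SMD (solvation model based on density) continuum model of acetonitrile at B3LYP-D3(BJ)/def2-SVP, in electronic energy, moves the barrier, counted from the reactant at its lowest located minimum, by 0.6 kcal/mol, which counts as about the same. A second solvent comes with the same two models. Going from the gas phase to a conductor-like polarizable continuum model of toluene at B3LYP-D3(BJ)/def2-SVP, in electronic energy, moves the barrier, counted from the reactant at its lowest located minimum, by 0.4 kcal/mol, which counts as about the same. Going from the gas phase to the SMD (solvation model based on density) continuum model of toluene at B3LYP-D3(BJ)/def2-SVP, in electronic energy, moves the barrier, counted from the reactant at its lowest located minimum, by 0.2 kcal/mol, which counts as about the same.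

Where does the step lead? The calculation finds a reaction energy of 5.6 kcal/mol in electronic energy between the minima at the two ends of the path at ωB97M-V/def2-TZVP//B3LYP-D3(BJ)/def2-SVP in the gas phase. It also shows a reaction energy of 5.6 kcal/mol in electronic energy between the minima at the two ends of the path at B3LYP-D3(BJ)/def2-SVP in the gas phase. The step has a reaction energy of 5.0 kcal/mol in electronic energy between the separate, relaxed molecules of the two sides at ωB97M-V/def2-TZVP//B3LYP-D3(BJ)/def2-SVP in the gas phase. The blind forecast of 2.0 kcal/mol for the reaction energy in electronic energy between the separate, relaxed molecules of the two sides at ωB97M-V/def2-TZVP//B3LYP-D3(BJ)/def2-SVP in the gas phase came out 3.0 kcal/mol too low.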